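The reactant end of the path holds two separate molecules, and the reaction as drawn runs `C/[N+:5]([CH2-:6])=[CH:9]/C.CO[CH:8]=[CH2:7]>>CO[C@@H:8]1[CH2:6][N:5](C)[C@@H:9](C)[CH2:7]1`.

The step drawn here, read from left to right, is a 1,3-dipolar cycloaddition of an azomethine ylide to an alkene.

In the left-hand molecule, N5 carries a methyl group and the formal positive charge, and it is double-bonded to C9, which bears a methyl group of its own. The third group on N5 is the methylene end C6, with the formal negative charge. In the other molecule, C7 and C8 share a double bond; C8 bears the methoxy group and C7 is a methylene end.

On the right of the arrow the two have become one molecule with a ring of five atoms: N5, C6, C8, C7 and C9. The formal charges are gone. C8 still bears the methoxy group and C9 its methyl group, and both carbons are drawn as stereocentres. Two bonds form: C9-C7 joins the methyl-bearing carbon to the methylene end, and C6-C8 joins the other carbon on N5 to the carbon with the methoxy group. C9-N5 drops to a single bond, and C7-C8 drops to a single bond.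

The drawing gives neither distances nor energies along the way, and these come from the calculation. Unless the sentence names something else, read every energy as electronic energy at B3LYP-D3(BJ)/def2-SVP in the gas phase and every barrier as measured from the complex of the two partners. Charges are IAO charges and bond orders are Wiberg bond orders in the IAO basis.

How far apart stand C9 and C7, and C6 and C8, at the opening of the stretch in which the bonds change? The point at 1% of the stretch of the path in which the bonds change has an electronic energy at B3LYP-D3(BJ)/def2-SVP in the gas phase of 2.4 kcal/mol above the complex of the two partners, with 2.78 Å for C9-C7 (bond order 0.07), 2.89 Å for C6-C8 (0.07).

At the transition state the reacting atoms form a ring of five atoms, and its shape is endo, with methoxy as the reference group on the alkene. Where on the path does this transition state lie? The transition state lies at 35% of the stretch of the path in which the bonds change. The path has a single stage.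

How high does it stand? The calculation gives a 7.1 kcal/mol barrier at B3LYP-D3(BJ)/def2-SVP in the gas phase, in electronic energy, above the complex of the two partners. Beside it stands an 8.9 kcal/mol barrier at ωB97M-V/def2-TZVP//B3LYP-D3(BJ)/def2-SVP in the gas phase, in electronic energy, above the complex of the two partners.

How far have the two forming bonds come by then? The two forming bonds have made 28% of their change in bond order at the transition state, on average: by that measure (under 40% early, over 60% late) it is early; where it lies on the way, in per cent of the stretch, is another measure.

And what are C9-C7 and C6-C8 at that saddle point, in length and in bond order? The point at 35% of the stretch of the path in which the bonds change has an electronic energy at B3LYP-D3(BJ)/def2-SVP in the gas phase of 7.1 kcal/mol above the complex of the two partners, with 2.36 Å for C9-C7 (bond order 0.29), 2.50 Å for C6-C8 (0.28).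

The path goes on beyond the point at 35% of that stretch: the energy there is still 64.4 kcal/mol above the minimum at the product end of the path. The step as a whole comes to a reaction energy of -57.3 kcal/mol at B3LYP-D3(BJ)/def2-SVP in the gas phase, in electronic energy, between the minima at the two ends of the path.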